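The forecaster could see the structures, the bonds that change, the level and the medium. It could see no number of the calculation. I start from the same drawings. Partner A is `[CH2:8]=[CH2:9]`, which bears H8, H9, C8 and C9, and partner B is `[O:2]=[CH:6]NO`, which bears O2 and C6.

I read the atoms. C8 and C9 are joined by a double bond. Each of them carries one of the moving hydrogens. C6 is doubly bonded to O2, and it also carries a nitrogen with a hydroxyl group. H9 moves from C9 to C6. H8 moves from C8 to O2. C6-H9 and O2-H8 form. C9-H9 and C8-H8 break. C9-C8 rises to a triple bond. C6-O2 drops to a single bond. The atoms C8, C9, H9, C6, O2 and H8 make a ring of six at the transition state. The products are `C#C` and `OCNO`. That settles the bookkeeping.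

Now the forecaster's line. The forecaster reasoned that the energy balance of the step would dominate the picture. It thought the new pi bond of the triple bond would be weak beside the two strong carbon-hydrogen bonds given up. The forecaster argued that reducing the carbonyl group would recover only part of that cost. It reasoned that the nitrogen substituent would make the reduction even less rewarding. The forecaster concluded that the step should be strongly endothermic. The forecaster inferred that the transition state should be late. The breaking carbon-hydrogen bonds should be well stretched at the saddle point, and the forming bonds should be relatively short. The barrier should exceed the large energy cost of the step.

I set that aside and turn to the calculation. How many stages are there? The path runs in one stage.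

I take the hydrogen arriving on carbon. The calculation has a C6-H9 distance of 1.10 Å at the product end of the path and a C6-H9 distance of 1.26 Å at the transition state. The forecast of 1.42 Å for C6-H9 is 0.16 Å longer than the calculated value.

Next, the hydrogen leaving partner A for oxygen. Its old bond has a C8-H8 distance of 1.09 Å at the reactant end of the path and a C8-H8 distance of 1.43 Å at the transition state. On the breaking side, the forecast of 1.36 Å for C8-H8 is 0.07 Å shorter than the calculated value and counts as a hit. The other hydrogen on partner A comes next. C9-H9 at the transition state, 1.43 Å, and C8-H8, 1.43 Å, are about the same. Along the reaction coordinate, along the path C9-H9 and C8-H8 change together. I finish the lengths with the hydrogen on oxygen, where the optimised structures have an O2-H8 distance of 0.97 Å at the product end of the path and an O2-H8 distance of 1.15 Å at the transition state.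

Distances are done. Now I want bond orders. By bond order is meant the Wiberg bond order in the IAO basis, by charge the IAO charge, at B3LYP-D3(BJ)/def2-SVP.

I take the pair of new bonds. The bond order of C6-H9 at the transition state, 0.57, and that of O2-H8, 0.52, are about the same. I take the pair of old bonds. The bond order of C9-H9 at the transition state, 0.36, and that of C8-H8, 0.36, are about the same. The two heavy-atom bonds of the ring show C9-C8 with a bond order of 2.40 at the transition state and C6-O2 with a bond order of 1.20. How far has the whole set come? The four forming and breaking bonds have made 62% of their change in bond order on average. The blind forecast that the transition state would be late holds: the transition state is late.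

What happens to charge between the partners? Partner A has given up 0.30 e of charge at the transition state, and partner B has taken up 0.30 e of charge at the transition state. At the carbonyl carbon I read a charge of 0.29 e on C6 at the reactant end of the path and a charge of 0.14 e on C6 at the transition state. For the frontier orbitals, the gap from the HOMO of partner A to the LUMO of partner B at B3LYP-D3(BJ)/def2-SVP, 7.7 eV, is larger than the gap from the HOMO of partner B to the LUMO of partner A at B3LYP-D3(BJ)/def2-SVP, 6.8 eV.

Energy is the last question. I fix the convention now. What follows is electronic energy at ωB97M-V/def2-TZVP on geometries from B3LYP-D3(BJ)/def2-SVP in the gas phase wherever nothing else is named, with each barrier counted from the complex of the two partners.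

For the step as a whole, the calculation finds a reaction energy of 36.9 kcal/mol in electronic energy between the minima at the two ends of the path at ωB97M-V/def2-TZVP//B3LYP-D3(BJ)/def2-SVP in the gas phase. What does it cost to bend each molecule into its saddle-point shape? The electronic distortion energy of partner A at B3LYP-D3(BJ)/def2-SVP in the gas phase, 75.8 kcal/mol, is larger than that of partner B, 34.3 kcal/mol. Now I bring in the attraction between the bent partners. The 75.8 kcal/mol of electronic energy to distort partner A, the 34.3 kcal/mol of electronic energy to distort partner B and the electronic interaction energy of -40.7 kcal/mol between them add up to the barrier of 69.4 kcal/mol in electronic energy above the separated molecules at B3LYP-D3(BJ)/def2-SVP in the gas phase.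

One height remains, the one I came for. The climb from the starting minimum comes out as a barrier of 77.2 kcal/mol in electronic energy above the complex of the two partners at ωB97M-V/def2-TZVP//B3LYP-D3(BJ)/def2-SVP in the gas phase. The blind forecast of 68.0 kcal/mol for the barrier in electronic energy above the complex of the two partners at ωB97M-V/def2-TZVP//B3LYP-D3(BJ)/def2-SVP in the gas phase lies 9.2 kcal/mol under the calculated value.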